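What did the forecaster have to go on? It saw the structures, the bonds that change, the level, the medium and what was asked. It saw no number of the calculation. I begin where it began, with the step as drawn: `[CH:5](=[C:6](/[O:9][CH2:8][CH:2]=[CH2:1])[C@@H](NC(=O)OC(C)(C)C)CCC(N(C)C)=O)/n1[nH]c(c2c(c(F)c(F)c(c2c1=O)F)F)=O>>O=C(N[C@@H](CCC(=O)N(C)C)[C:6]([C@@H:5]([CH2:1][CH:2]=[CH2:8])n1c(c2c(c([nH]1)=O)c(c(c(c2F)F)F)F)=O)=[O:9])OC(C)(C)C`. The change drawn is a Claisen shift of an allyl enol ether.

I read the reactant. O9 bridges C6 and C8. C6 is double-bonded to C5, and C2 is double-bonded to C1. C5 carries a nitrogen of the tetrafluorinated ring system. C6 carries the side chain with the carbamate nitrogen and the dimethylamide group. Now the changes. C1-C5 forms and C8-O9 breaks. O9-C6 becomes double and C6-C5 falls to a single bond. C2-C8 becomes double and C1-C2 becomes a single bond. The product is a ketone at C6 with a terminal alkene.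

The forecaster reasoned that the strong new carbonyl should make the step clearly exothermic. It concluded that the transition state should be early and dissociative, with bond breaking ahead of bond making. It thought that the alkyl group on C6 should stabilise the polarised fragment and lower the barrier slightly. It argued that the electron-poor nitrogen on C5 should help carry negative charge in the oxa-allyl fragment. The forecaster expected hindrance at C5 to raise the barrier a little. It thought that contacts of the carbamate or amide in the reactant might be partly lost at the saddle point, and that this would raise the barrier too. The forecaster concluded that the lowering effects should outweigh the raising ones, and it guessed a single figure for the barrier. The forecaster expected the polarising substituents to stretch C8-O9 slightly. It reasoned that C1-C5 should be long at the transition state, given the early character and the hindrance at C5.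

Now the calculation. The origin of both energies and geometries is OrbMol v2, which is a neural network potential. For the energies, barriers start from the starting minimum, as gas-phase electronic energy, unless said otherwise. The step as a whole has a -20.9 kcal/mol reaction energy from one end of the path to the other. For the climb I have a barrier of 24.9 kcal/mol. The blind guess of 26.0 kcal/mol for the barrier was 1.1 kcal/mol too high. One initial conformer lies behind the barrier.

Next, the saddle point itself. GFN2-xTB provided the bond orders, of Wiberg's kind. On the oxygen side I find an O9-C6 bond order of 1.42 at the saddle point and a C6-C5 bond order of 1.39. On the allyl side I find a C2-C8 bond order of 1.45 and a C1-C2 bond order of 1.51.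

Take the breaking bond. I note a C8-O9 bond order of 0.33. In the reactant I have a C8-O9 length of 1.46 Å in the path's first minimum. Against that stands C8-O9 measuring 2.02 Å at the saddle point. The forecast of 2.00 Å for C8-O9 ended up 0.02 Å too short.

Now the forming bond. I note a C1-C5 bond order of 0.29. The product has C1-C5 at 1.55 Å in the path's last minimum. Beside it I set C1-C5 measuring 2.28 Å at the saddle. The forecast of 2.35 Å for C1-C5 was 0.07 Å too long. The potential approximates ωB97M-V in def2-TZVPD. One shift fitted to DFT on steps of this kind lowered the energy of the saddle point by three tenths of a kcal/mol.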